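Let us begin with what our forecaster had in hand: the structures, the bonds that change, the level and the medium, and not a single number from the calculation. Here is the reaction as drawn, so you can look at it the same way: `[N-:8]=[N+:6]=[O:1].FC(F)(F)c1ccc([C:9]#[CH:3])cc1>>FC(F)(F)c1ccc(-[c:9]2[o:1][n:6][n:8][cH:3]2)cc1`.

As drawn, from left to right, this step is a 1,3-dipolar cycloaddition of nitrous oxide to an alkyne.

Partner A is `[N-:8]=[N+:6]=[O:1]`, which bears O1, N6 and N8, and partner B is `[CH:3]#[C:9]c1ccc(C(F)(F)F)cc1`, which bears C3 and C9.

Read the drawing with me. In partner A, N6 stands in the middle, with O1 at one end and N8 at the other. In partner B, C3 carries the hydrogen at the end of the triple bond, and C9 carries the benzene ring, with the trifluoromethyl group para to the triple bond. Two bonds form, O1-C9 and N8-C3. The product ring holds five atoms: O1, N6, N8, C3 and C9.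

So what can you reason from this drawing alone? The forecaster thought of partner A as a reluctant dipole. Its electrons should be held tightly, and its frontier orbitals should sit far from those of partner B. The forecaster expected a large share of the cost to go into bending the two linear partners toward the ring. The trifluoromethyl group should make partner B a slightly weaker donor, and that should nudge the barrier upward. The forecaster expected all of this to show in the barrier.

What about the two new bonds? The forecaster reasoned that nitrogen-carbon bond formation would be stronger and better developed. N8-C3 should therefore be the shorter forming bond, and O1-C9 should lag behind it. The trifluoromethyl group should make the two a little more even.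

And the place on the path? The forecaster expected substantial but incomplete bond formation at both ends. It reasoned that the transition state would sit about midway.

Now the calculation, item by item. Take the nitrogen end: the optimised structure has an N8-C3 distance of 1.99 Å at the transition state. The forecast of 2.08 Å for N8-C3 proved 0.09 Å too long, which counts as a hit. Turn to the oxygen end, where the same structure has an O1-C9 distance of 2.21 Å. The forecast of 2.38 Å for O1-C9 proved 0.17 Å too long. The ring then closes up with an N8-C3 distance of 1.37 Å at the product end of the path and an O1-C9 distance of 1.33 Å.

How high is the climb? You need the terms of the account here. Unless something else is named, an energy here is an electronic energy at ωB97M-V/def2-TZVP on geometries from B3LYP-D3(BJ)/def2-SVP in the gas phase and a barrier is counted from the separated molecules. Begin with a breakdown into what each partner pays and what the two get back from each other. The 29.4 kcal/mol of electronic energy to distort partner A, the 9.5 kcal/mol of electronic energy to distort partner B and the electronic interaction energy of -15.5 kcal/mol between them add up to the barrier of 23.4 kcal/mol in electronic energy above the separated molecules at B3LYP-D3(BJ)/def2-SVP in the gas phase. Next comes the full climb, for which the calculation gives a 29.1 kcal/mol barrier at ωB97M-V/def2-TZVP//B3LYP-D3(BJ)/def2-SVP in the gas phase, in electronic energy, above the separated molecules. The blind forecast of 29.0 kcal/mol for the barrier in electronic energy above the separated molecules at ωB97M-V/def2-TZVP//B3LYP-D3(BJ)/def2-SVP in the gas phase proved 0.1 kcal/mol too low, which counts as a hit. Beyond the saddle point lies a reaction energy of -45.6 kcal/mol at ωB97M-V/def2-TZVP//B3LYP-D3(BJ)/def2-SVP in the gas phase, in electronic energy, between the separate, relaxed molecules of the two sides.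

Which pair of frontier orbitals lies closer? The gap from the HOMO of partner B to the LUMO of partner A at B3LYP-D3(BJ)/def2-SVP, 6.5 eV, is smaller than the gap from the HOMO of partner A to the LUMO of partner B at B3LYP-D3(BJ)/def2-SVP, 7.6 eV. And how much charge crosses between the partners? You need one definition for that question and the next. The charges are IAO charges and the bond orders are of Wiberg's kind, in the IAO basis, at B3LYP-D3(BJ)/def2-SVP. Partner A has taken up 0.09 e of charge at the transition state, and partner B has given up 0.09 e of charge at the transition state.

How far have the bonds come? For the two new ones you find an N8-C3 bond order of 0.41 at the transition state and an O1-C9 bond order of 0.25. Inside the partners you find an O1-N6 bond order of 1.44, an N6-N8 bond order of 2.11 and a C9-C3 bond order of 2.42. Put the new bonds on a common scale: N8-C3 has made 32% of its change in bond order, and O1-C9 has made 21% of its change in bond order. The two forming bonds have made 26% of their change in bond order on average, and the calculation gives a synchronicity of 0.80 at the transition state. Along the path the bonds change in one stage.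

So where on the path does the saddle point stand? The blind forecast that the transition state would be central does not hold: the transition state is early.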